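In `CC[C:1](/[CH:7]=[N:2]/c1ccc(F)cc1)=[N+:9]=[N-:6]`, C1 carries an ethyl group and the diazo nitrogens, with N9 bonded to C1 and N6 at the terminus. Its neighbour C7 carries one hydrogen and is double-bonded to N2, and N2 carries a para-fluorophenyl ring. The reaction as drawn is `CC[C:1](/[CH:7]=[N:2]/c1ccc(F)cc1)=[N+:9]=[N-:6]>>CC[c:1]1[cH:7][n:2](-c2ccc(F)cc2)[n:6][n:9]1`. As drawn, from left to right, this step is a ring closure of an alpha-diazoimine to a 1,2,3-triazole. The ring of the product has five atoms. The N2-N6 bond forms, C7-C1 gains double-bond character, and N2-C7 and C1-N9 each drop to a single bond.

The forecaster reasoned that the lone pair on N2 would attack the terminal diazo nitrogen N6. It reasoned that the imine as drawn already aims this lone pair at N6 and that closure would ask only for a twist about C7-C1 and a bend of the diazo unit. It concluded that the transition state should be early and the distortion small, with a large driving force behind a facile closure. The forecaster argued that the product would gain a full aromatic ring and would trade the diazo unit for two nitrogen-nitrogen bonds in a ring. It judged that this gain should outweigh any stabilisation of the open form by conjugation.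

Unless the sentence names something else, read every energy as electronic energy at ωB97M-V/def2-TZVP on geometries from B3LYP-D3(BJ)/def2-SVP in the gas phase and every barrier as measured from the minimum at the reactant end of the path. The calculation gives a barrier of 9.1 kcal/mol in electronic energy above the minimum at the reactant end of the path at ωB97M-V/def2-TZVP//B3LYP-D3(BJ)/def2-SVP in the gas phase. The blind forecast of 12.0 kcal/mol for the barrier in electronic energy above the minimum at the reactant end of the path at ωB97M-V/def2-TZVP//B3LYP-D3(BJ)/def2-SVP in the gas phase turned out 2.9 kcal/mol too high.

The same saddle point can be quoted in other kinds of energy. Zero-point energy comes in with a barrier of 8.9 kcal/mol in electronic energy with zero-point energy above the minimum at the reactant end of the path at ωB97M-V/def2-TZVP//B3LYP-D3(BJ)/def2-SVP in the gas phase. Enthalpy comes next, with a barrier of 8.3 kcal/mol in enthalpy above the minimum at the reactant end of the path at ωB97M-V/def2-TZVP//B3LYP-D3(BJ)/def2-SVP in the gas phase. Free energy enters with a barrier of 9.6 kcal/mol in free energy (harmonic, 1 atm) above the minimum at the reactant end of the path at ωB97M-V/def2-TZVP//B3LYP-D3(BJ)/def2-SVP in the gas phase. The treatment of low modes after Grimme places the entropy of each vibration between that of a harmonic oscillator and that of a free rotor, closer to the rotor the softer the vibration, and leaves zero-point energy and enthalpy harmonic. Treated this way, the saddle point has a barrier of 9.5 kcal/mol in free energy (low modes after Grimme, 1 atm) above the minimum at the reactant end of the path at ωB97M-V/def2-TZVP//B3LYP-D3(BJ)/def2-SVP in the gas phase. On the other standard state, the harmonic treatment yields a barrier of 9.6 kcal/mol in free energy (harmonic, 1 M) above the minimum at the reactant end of the path at ωB97M-V/def2-TZVP//B3LYP-D3(BJ)/def2-SVP in the gas phase. The low modes after Grimme yield a barrier of 9.5 kcal/mol in free energy (low modes after Grimme, 1 M) above the minimum at the reactant end of the path at ωB97M-V/def2-TZVP//B3LYP-D3(BJ)/def2-SVP in the gas phase on that state.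

The level of theory can be varied on the same geometries. With the saddle point and the minima on both sides kept as optimised at B3LYP-D3(BJ)/def2-SVP, the barrier in electronic energy above the minimum at the reactant end of the path in the gas phase comes to 7.0 kcal/mol at B3LYP-D3(BJ)/def2-SVP, 7.3 kcal/mol at B3LYP/6-31G(d), 8.4 kcal/mol at ωB97X-D/def2-SVP, 9.7 kcal/mol at ωB97X-D/def2-TZVP and 9.1 kcal/mol at ωB97M-V/def2-TZVP. Each level can also be set beside the one that made the geometries. Set against B3LYP-D3(BJ)/def2-SVP, B3LYP/6-31G(d)//B3LYP-D3(BJ)/def2-SVP moves the barrier, counted from the minimum at the reactant end of the path, by 0.3 kcal/mol: the two values count as about the same; both barriers are in electronic energy in the gas phase. Next, set against B3LYP-D3(BJ)/def2-SVP, ωB97X-D/def2-SVP//B3LYP-D3(BJ)/def2-SVP raises the barrier, counted from the minimum at the reactant end of the path, by 1.4 kcal/mol; both barriers are in electronic energy in the gas phase. Finally, set against B3LYP-D3(BJ)/def2-SVP, ωB97X-D/def2-TZVP//B3LYP-D3(BJ)/def2-SVP raises the barrier, counted from the minimum at the reactant end of the path, by 2.7 kcal/mol; both barriers are in electronic energy in the gas phase.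

The step has a reaction energy that comes to -20.4 kcal/mol in electronic energy between the minima at the two ends of the path at B3LYP-D3(BJ)/def2-SVP in the gas phase. It also has a reaction energy that comes to -25.6 kcal/mol in electronic energy between the minima at the two ends of the path at ωB97M-V/def2-TZVP//B3LYP-D3(BJ)/def2-SVP in the gas phase. The blind forecast of -30.0 kcal/mol for the reaction energy in electronic energy between the minima at the two ends of the path at ωB97M-V/def2-TZVP//B3LYP-D3(BJ)/def2-SVP in the gas phase turned out 4.4 kcal/mol too low.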